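I look at the drawing before anything else: `CSc1ccc([N:3]=[N+:9]=[N-:4])cc1.C1[CH:1]=[CH:6]1>>CSc1ccc([N:3]2[N:9]=[N:4][C@@H:6]3C[C@H:1]23)cc1`. The left molecule is an aryl azide. N3 carries the benzene ring, and a methylthio group stands para to it on that ring. N9 is the middle nitrogen with the formal plus charge. N4 is the terminal nitrogen with the formal minus charge, and it bears no substituent. The right molecule is cyclopropene. C1 and C6 share the double bond, each bears one hydrogen, and a methylene group closes the three-membered ring.

Now the product. N3-C1 forms and N4-C6 forms. C1-C6 drops to a single bond, and N3-N9 drops to a single bond. The new ring holds N3, N9, N4, C6 and C1, five atoms.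

As drawn, from left to right, this step is a 1,3-dipolar cycloaddition of an azide to an alkene.

I have three questions. How high is the saddle point? In which kind of energy do I quote it? From which starting point do I count? I take them one at a time.

Here the level is ωB97M-V/def2-TZVP//B3LYP-D3(BJ)/def2-SVP in the gas phase, energies are told in electronic energy and a barrier is measured from the separated molecules, save where something else is named. I start with the bare electronic energy, counted from the separated molecules. The calculation gives a barrier of 14.2 kcal/mol in electronic energy above the separated molecules at ωB97M-V/def2-TZVP//B3LYP-D3(BJ)/def2-SVP in the gas phase.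

Now I go through the other kinds of energy. First comes zero-point energy, with a barrier of 15.2 kcal/mol in electronic energy with zero-point energy above the separated molecules at ωB97M-V/def2-TZVP//B3LYP-D3(BJ)/def2-SVP in the gas phase.

The enthalpy of activation is the difference in enthalpy between the saddle point and the starting point of the count. For this saddle point I write down a barrier of 14.6 kcal/mol in enthalpy above the separated molecules at ωB97M-V/def2-TZVP//B3LYP-D3(BJ)/def2-SVP in the gas phase.

Free energy is next, in its harmonic form, and I find a barrier of 26.5 kcal/mol in free energy (harmonic, 1 atm) above the separated molecules at ωB97M-V/def2-TZVP//B3LYP-D3(BJ)/def2-SVP in the gas phase. I swap the treatment of the low modes and note a barrier of 27.3 kcal/mol in free energy (low modes after Grimme, 1 atm) above the separated molecules at ωB97M-V/def2-TZVP//B3LYP-D3(BJ)/def2-SVP in the gas phase.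

Then I change the standard state. With harmonic modes I have a barrier of 24.6 kcal/mol in free energy (harmonic, 1 M) above the separated molecules at ωB97M-V/def2-TZVP//B3LYP-D3(BJ)/def2-SVP in the gas phase. With the low modes after Grimme I have a barrier of 25.4 kcal/mol in free energy (low modes after Grimme, 1 M) above the separated molecules at ωB97M-V/def2-TZVP//B3LYP-D3(BJ)/def2-SVP in the gas phase.

The starting point is still open. Two molecules can be counted while apart, or from the complex that they form. I move the zero to the complex. In electronic energy the saddle point now stands at a barrier of 18.3 kcal/mol in electronic energy above the complex of the two partners at ωB97M-V/def2-TZVP//B3LYP-D3(BJ)/def2-SVP in the gas phase. In free energy I note a barrier of 20.9 kcal/mol in free energy (harmonic, 1 M) above the complex of the two partners at ωB97M-V/def2-TZVP//B3LYP-D3(BJ)/def2-SVP in the gas phase.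

Where does the step lead?

The path ends with a reaction energy of -52.6 kcal/mol in electronic energy between the minima at the two ends of the path at ωB97M-V/def2-TZVP//B3LYP-D3(BJ)/def2-SVP in the gas phase.

The calculation also has a reaction energy of -48.7 kcal/mol in electronic energy between the minima at the two ends of the path at B3LYP-D3(BJ)/def2-SVP in the gas phase.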